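Carbonic acid and ethenamine combine in the reaction `O[C:7](O)=[O:5].C=[CH:9][NH2:6]>>C=[CH:9][O:5][C:7](O)(O)[NH2:6]`. How high is the barrier of this step, and which of the two new bonds, C7-N6 or O5-C9, is further along at the transition state? On the convention of the answer: what follows is electronic energy at B3LYP-D3/TZVP in the gas phase wherever nothing else is named, with each barrier counted from the separate reactants, each as the data set optimised it on its own. The energies are the RGD1 data set's own, at B3LYP-D3/TZVP; the set assigned the saddle point to this reaction with a trained classifier and reports no path followed from it at a DFT level; bond orders and charges are ours, at B3LYP-D3(BJ)/def2-SVP on the data set's geometries.

Which bonds change? In the reactants C7 carries two hydroxyl groups and a double bond to O5, while N6 is an amino nitrogen bonded to the vinyl carbon C9. In the product N6 is bonded to C7, and O5 stands between C7 and C9. So C7-N6 forms, O5-C9 forms and N6-C9 breaks. C7-O5 drops to a single bond.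

What kind of transition state is this? The four reacting atoms C7, N6, C9 and O5 close a ring of four atoms, in which the amino group and the oxygen exchange places on C9. No hydrogen changes its partner between the drawn structures.

What do the three forming and breaking bonds look like at the saddle point? The calculation gives lengths of 1.50 Å for C7-N6 and 1.74 Å for O5-C9 and 1.75 Å for N6-C9 at the transition state.

How far has each new bond come? A word on terms is needed here: by bond order is meant the Wiberg bond order in the IAO basis, by charge the IAO charge, at B3LYP-D3(BJ)/def2-SVP on the data set's geometries. For the bond from nitrogen to the carbonyl carbon, the calculation gives that C7-N6 has made 84% of its change in bond order at the transition state. For the bond from oxygen to the vinyl carbon, O5-C9 has made 53% of its change in bond order. The comparison asked for is then plain: at the transition state, C7-N6 is further along than O5-C9.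

And the bond that breaks? According to the calculation, N6-C9 has made 46% of its change in bond order at the transition state.

What has become of the former carbonyl bond? The calculation finds a bond order of 1.09 for C7-O5.

Where does the saddle point stand between the two sides? Over the set of bonds, the three forming and breaking bonds have made 61% of their change in bond order on average, and the saddle point is late.

How high is the climb? The calculation gives a barrier of 55.7 kcal/mol in electronic energy at B3LYP-D3/TZVP in the gas phase (above the separate reactants, each as the data set optimised it on its own).

How do the two sides compare in energy? The calculation gives a reaction energy of 2.0 kcal/mol in electronic energy at B3LYP-D3/TZVP in the gas phase (between the molecules of the two sides, each as the data set optimised it on its own).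

What does the way back cost? For the back reaction the calculation gives a 53.7 kcal/mol reverse barrier in electronic energy at B3LYP-D3/TZVP in the gas phase (above the product as the data set optimised it on its own).

Answer: a barrier of 55.7 kcal/mol in electronic energy at B3LYP-D3/TZVP in the gas phase (above the separate reactants, each as the data set optimised it on its own); C7-N6 further along than O5-C9 at the transition state. A second calculation, at the more reliable ωB97M-V/def2-TZVP//B3LYP-D3(BJ)/def2-SVP and with each molecule at its lowest located minimum, gives this step a forward barrier of 64.7 kcal/mol.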